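Let us start with the bonds, class. In `c1csc(/[CH:8]=[CH:2]/[CH:9]=[CH2:6])c1.C[N:7]=[O:3]>>C[N:7]1[C@@H:8](c2cccs2)[CH:2]=[CH:9][CH2:6][O:3]1` two new bonds have to be made: C8-N7 forms and C6-O3 forms. In the drawn structures C8-C2 drops to a single bond, C9-C6 drops to a single bond, N7-O3 drops to a single bond, and C2-C9 rises to a double bond. The diene `[CH2:6]=[CH:9]/[CH:2]=[CH:8]/c1cccs1` carries a thiophene ring on C8, and its partner `C[N:7]=[O:3]` carries a methyl group on N7. The reacting atoms form a ring of six atoms at the transition state, and its shape is endo. The product is `CN1OCC=C[C@@H]1c1cccs1`.

Now you ask: how high is the barrier? And how many correct answers does that question have for one saddle point? You need a convention before any number, and here it is: barriers are counted from the separated molecules; unless something else is named they are given in electronic energy, in the gas phase, at ωB97M-V/def2-TZVP//B3LYP-D3(BJ)/def2-SVP.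

With that fixed, the computed starting figure is a barrier in electronic energy above the separated molecules at ωB97M-V/def2-TZVP//B3LYP-D3(BJ)/def2-SVP in the gas phase that comes to 14.6 kcal/mol.

What comes next to the bare electronic energy? Zero-point energy is the vibrational energy that a molecule keeps even in its lowest vibrational state. With it included you have a barrier in electronic energy with zero-point energy above the separated molecules at ωB97M-V/def2-TZVP//B3LYP-D3(BJ)/def2-SVP in the gas phase that comes to 17.1 kcal/mol. Move on to enthalpy and you find a barrier in enthalpy above the separated molecules at ωB97M-V/def2-TZVP//B3LYP-D3(BJ)/def2-SVP in the gas phase that comes to 16.0 kcal/mol. Then the free energy: the calculation gives a barrier in free energy (harmonic, 1 atm) above the separated molecules at ωB97M-V/def2-TZVP//B3LYP-D3(BJ)/def2-SVP in the gas phase that comes to 30.3 kcal/mol. What does another treatment of the low modes do? It leaves you with a barrier in free energy (low modes after Grimme, 1 atm) above the separated molecules at ωB97M-V/def2-TZVP//B3LYP-D3(BJ)/def2-SVP in the gas phase that comes to 30.5 kcal/mol. And another standard state? There you read a barrier in free energy (harmonic, 1 M) above the separated molecules at ωB97M-V/def2-TZVP//B3LYP-D3(BJ)/def2-SVP in the gas phase that comes to 28.4 kcal/mol, and with both choices combined a barrier in free energy (low modes after Grimme, 1 M) above the separated molecules at ωB97M-V/def2-TZVP//B3LYP-D3(BJ)/def2-SVP in the gas phase that comes to 28.6 kcal/mol.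

Now keep the geometries and change the level of theory. Side by side, the barrier in electronic energy above the separated molecules in the gas phase, always with the saddle point and the minima on both sides as optimised at B3LYP-D3(BJ)/def2-SVP, comes to 6.2 kcal/mol at B3LYP-D3(BJ)/def2-SVP, 10.7 kcal/mol at B3LYP-D3(BJ)/def2-TZVP, 12.7 kcal/mol at M06-2X/6-311+G(d,p), 14.5 kcal/mol at M06-2X/def2-TZVP and 14.6 kcal/mol at ωB97M-V/def2-TZVP. Against the geometry's own level, in electronic energy in the gas phase, the change from B3LYP-D3(BJ)/def2-SVP to B3LYP-D3(BJ)/def2-TZVP//B3LYP-D3(BJ)/def2-SVP raises the barrier, counted from the separated molecules, by 4.5 kcal/mol. Likewise, in electronic energy in the gas phase, the change from B3LYP-D3(BJ)/def2-SVP to M06-2X/6-311+G(d,p)//B3LYP-D3(BJ)/def2-SVP raises the barrier, counted from the separated molecules, by 6.5 kcal/mol. And with the other basis set, in electronic energy in the gas phase, the change from B3LYP-D3(BJ)/def2-SVP to M06-2X/def2-TZVP//B3LYP-D3(BJ)/def2-SVP raises the barrier, counted from the separated molecules, by 8.4 kcal/mol.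

What about a medium around the molecules? For acetonitrile, going from the gas phase to a conductor-like polarizable continuum model of acetonitrile at B3LYP-D3(BJ)/def2-SVP, in electronic energy, raises the barrier, counted from the separated molecules, by 1.6 kcal/mol. In the second model of the same solvent, going from the gas phase to the SMD (solvation model based on density) continuum model of acetonitrile at B3LYP-D3(BJ)/def2-SVP, in electronic energy, raises the barrier, counted from the separated molecules, by 1.5 kcal/mol. For toluene, going from the gas phase to a conductor-like polarizable continuum model of toluene at B3LYP-D3(BJ)/def2-SVP, in electronic energy, moves the barrier, counted from the separated molecules, by 0.9 kcal/mol, which counts as about the same. Finally, going from the gas phase to the SMD (solvation model based on density) continuum model of toluene at B3LYP-D3(BJ)/def2-SVP, in electronic energy, moves the barrier, counted from the separated molecules, by 0.9 kcal/mol, which counts as about the same.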